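Look at what the forecaster had in front of it: the structures, the bonds that change, the level, the medium and the question asked. It had no number from the calculation. You can take the same seat, so here is the reaction as drawn: `COC(=O)Cc1cccc[n:2]1.C[C:5](=[O:1])[O:3][OH:8]>>COC(=O)Cc1cccc[n+:2]1[O-:8].C[C:5]([OH:1])=[O:3]`.

As drawn, from left to right, this step is an oxidation of a pyridine at nitrogen to its N-oxide by a peracid.

Partner A is `COC(=O)Cc1cccc[n:2]1`, which bears N2, and partner B is `C[C:5](=[O:1])[O:3][OH:8]`, which bears O1, O3, H8, C5 and O8.

Read the drawing with me. Partner A is a six-membered ring containing the nitrogen N2, and the ring carbon next to N2 bears a methylene group that leads to the ester group. In partner B, C5 is double-bonded to O1 and single-bonded to O3, O3 is joined to O8, and O8 carries H8. What has to change? N2-O8 forms and H8-O1 forms, while O8-H8 and O8-O3 break. That makes two bonds that form and two that break. On the way to the acid, C5-O1 drops to a single bond and O3-C5 rises to a double bond.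

Now follow the forecast. The forecaster reasoned that the ring nitrogen was a good nucleophile and that the peroxide bond was weak. It assumed that the complex of the two partners was already arranged for attack. The forecaster guessed a figure for the barrier from these points. The forecaster pictured the oxygen transfer as the leading event. The new N2-O8 bond should be advanced but still long at the transition state. The hydrogen shift should be less advanced, with H8 still mostly bound to O8 and a long contact forming to O1. The forecaster concluded that the transition state would be central, lying roughly midway between reactant and product.

Now turn to the calculation. The path runs in one stage, and its transition state has a single imaginary frequency of 385i cm-1.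

How high is the barrier? The setting, unless another is named: electronic energy, ωB97X-D/def2-SVP//B3LYP-D3(BJ)/def2-SVP, the gas phase, with a barrier measured from the complex of the two partners. Keeping the structures of the saddle point and of the minima on both sides as B3LYP-D3(BJ)/def2-SVP gave them, the barrier in electronic energy above the complex of the two partners in the gas phase is 22.3 kcal/mol at B3LYP-D3(BJ)/def2-SVP, 20.2 kcal/mol at B3LYP/6-31G(d), 21.1 kcal/mol at B3LYP-D3(BJ)/def2-TZVP, 24.4 kcal/mol at PBE0-D3(BJ)/def2-TZVP and 29.8 kcal/mol at ωB97X-D/def2-SVP. The blind forecast of 18.0 kcal/mol for the barrier in electronic energy above the complex of the two partners at ωB97X-D/def2-SVP//B3LYP-D3(BJ)/def2-SVP in the gas phase came out 11.8 kcal/mol too low.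

What about the step as a whole? The calculation arrives at a -30.1 kcal/mol reaction energy at ωB97X-D/def2-SVP//B3LYP-D3(BJ)/def2-SVP in the gas phase, in electronic energy, between the minima at the two ends of the path.

Where is the cost of reaching the transition state paid? The electronic distortion energy of partner B at B3LYP-D3(BJ)/def2-SVP in the gas phase, 31.9 kcal/mol, is larger than that of partner A, 2.8 kcal/mol. Against that cost stands an electronic interaction energy of -28.7 kcal/mol between the two distorted partners at the transition state at B3LYP-D3(BJ)/def2-SVP in the gas phase.

Next, consider the electrons, and fix your terms: by bond order is meant the Wiberg bond order in the IAO basis, by charge the IAO charge, at B3LYP-D3(BJ)/def2-SVP. Which pair of orbitals lies closer? The gap from the HOMO of partner A to the LUMO of partner B at B3LYP-D3(BJ)/def2-SVP, 6.6 eV, is smaller than the gap from the HOMO of partner B to the LUMO of partner A at B3LYP-D3(BJ)/def2-SVP, 6.9 eV. Following the charge, partner A has given up 0.42 e of charge at the transition state, and partner B has taken up 0.42 e of charge at the transition state. On the atoms, compare a charge of -0.24 e on N2 at the reactant end of the path with a charge of -0.05 e on N2 at the transition state. For O3, set a charge of -0.17 e on O3 at the reactant end of the path against a charge of -0.38 e on O3 at the transition state.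

Now the geometry, one bond at a time. Take the new bond to nitrogen: the optimised structure has N2-O8 measuring 1.83 Å. The forecast of 1.95 Å for N2-O8 came out 0.12 Å too long, which counts as a hit.

What about the new bond to hydrogen? Here you find H8-O1 measuring 1.61 Å. The forecast of 1.35 Å for H8-O1 came out 0.26 Å too short.

For the peroxide bond you have O8-O3 measuring 1.43 Å at the reactant end of the path and O8-O3 measuring 1.88 Å at the transition state.

Which atoms move in the imaginary mode? Of the stretching of the four forming and breaking bonds in the imaginary mode, O8-O3 makes up 49%, and of the stretching of the four forming and breaking bonds in the imaginary mode, N2-O8 makes up 44%.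

How far has each bond come? O8-O3 stands at 53% of its change in bond order at the transition state, and N2-O8 stands at 36% of its change in bond order. H8-O1 stands at 22% of its change in bond order, and O8-H8 stands at 3% of its change in bond order. The four forming and breaking bonds have made 29% of their change in bond order on average. The blind forecast that the transition state would be central does not hold: this is an early transition state.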